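Two bonds have to be made between the diene `[CH2:9]=[CH:1][C:6](=[CH2:5])C(F)(F)F` and the alkene `[CH2:2]=[CH:8]C(=O)NC`: C9-C2 forms and C5-C8 forms. Inside the diene, C9-C1 drops to a single bond and C6-C5 drops to a single bond, while C1-C6 rises to a double bond. In the alkene, C2-C8 drops to a single bond. The product is `CNC(=O)[C@H:8]1[CH2:2][CH2:9][CH:1]=[C:6](C(F)(F)F)[CH2:5]1`, a cyclohexene that carries the trifluoromethyl group on C6 and the methylamide group on C8.

What shape does the saddle point have? The reacting atoms form a ring of six atoms there, the diene is s-cis and the approach is endo. The saddle point and the minima on both sides were optimised at B3LYP-D3(BJ)/def2-SVP; every other level named below is a single point on those geometries.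

How high is the barrier at the level of the optimisation? A convention is needed before any energy: barriers are counted from the separated molecules; unless something else is named they are given in electronic energy, in the gas phase, at B3LYP-D3(BJ)/def2-SVP. The calculation finds a barrier of 7.9 kcal/mol in electronic energy above the separated molecules at B3LYP-D3(BJ)/def2-SVP in the gas phase. Beside it stands a -51.2 kcal/mol reaction energy in electronic energy between the separate, relaxed molecules of the two sides at B3LYP-D3(BJ)/def2-SVP in the gas phase.

What does the dispersion term contribute to that number? Here at B3LYP-D3(BJ)/def2-SVP, in electronic energy, the D3(BJ) dispersion term lowers the barrier, counted from the separated molecules, by 10.9 kcal/mol. With the term left out, the result is a barrier of 18.7 kcal/mol in electronic energy above the separated molecules at B3LYP/def2-SVP//B3LYP-D3(BJ)/def2-SVP in the gas phase.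

What comes out with the other double-zeta basis set and the same uncorrected functional? On the same geometries the outcome is a barrier of 18.9 kcal/mol in electronic energy above the separated molecules at B3LYP/6-31G(d)//B3LYP-D3(BJ)/def2-SVP in the gas phase. As for the shift, set against B3LYP-D3(BJ)/def2-SVP, B3LYP/6-31G(d)//B3LYP-D3(BJ)/def2-SVP raises the barrier, counted from the separated molecules, by 11.1 kcal/mol, both in electronic energy in the gas phase.

What does the triple-zeta basis set give when the dispersion term is kept? The computed value is a barrier of 13.0 kcal/mol in electronic energy above the separated molecules at B3LYP-D3(BJ)/def2-TZVP//B3LYP-D3(BJ)/def2-SVP in the gas phase. For this level, set against B3LYP-D3(BJ)/def2-SVP, B3LYP-D3(BJ)/def2-TZVP//B3LYP-D3(BJ)/def2-SVP raises the barrier, counted from the separated molecules, by 5.1 kcal/mol, both in electronic energy in the gas phase. Its reaction energy appears as a -42.5 kcal/mol reaction energy in electronic energy between the separate, relaxed molecules of the two sides at B3LYP-D3(BJ)/def2-TZVP//B3LYP-D3(BJ)/def2-SVP in the gas phase.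

What about the second functional, taken with the basis set of the geometry? In that case set against B3LYP-D3(BJ)/def2-SVP, ωB97X-D/def2-SVP//B3LYP-D3(BJ)/def2-SVP raises the barrier, counted from the separated molecules, by 4.4 kcal/mol, both in electronic energy in the gas phase.

And the same functional with its other basis set? The barrier is then a barrier of 15.4 kcal/mol in electronic energy above the separated molecules at ωB97X-D/6-311+G(d,p)//B3LYP-D3(BJ)/def2-SVP in the gas phase. Against the geometry's own level, set against B3LYP-D3(BJ)/def2-SVP, ωB97X-D/6-311+G(d,p)//B3LYP-D3(BJ)/def2-SVP raises the barrier, counted from the separated molecules, by 7.5 kcal/mol, both in electronic energy in the gas phase.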